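`[N-:3]=[N+:8]=[O:9].COC(=O)O[CH:5]=[CH2:6]>>COC(=O)O[C@H:5]1[N:3]=[N:8][O:9][CH2:6]1`

`[N-:3]=[N+:8]=[O:9].C1CC1[CH:5]=[CH2:6]>>C1CC1[C@@H:5]1[N:3]=[N:8][O:9][CH2:6]1`

One class holds both reactions shown: taken from left to right as drawn, either one is a 1,3-dipolar cycloaddition of nitrous oxide to an alkene.

One group is swapped between the two drawings: where the methoxycarbonyloxy member has a methoxycarbonyloxy group, joined to C5 through an oxygen atom, the cyclopropyl member has a cyclopropyl group, joined to C5 through a carbon of its three-membered ring. On the left-hand side of each reaction stand two separate molecules: nitrous oxide, drawn as the chain N3, N8, O9 with formal charges on N3 and N8, and an alkene with its double bond between C5 and C6. On the right-hand side stands one molecule, built around a ring of five atoms: C5, N3, N8, O9 and C6. For both members, the right-hand side has two bonds that the left-hand side does not have: O9-C6 is a new bond, and N3-C5 is a new bond. No pair of atoms bonded on the left-hand side comes apart on the right-hand side. C6-C5 drops to a single bond, O9-N8 drops to a single bond, and the formal charges are gone. The changed group sits directly on an atom whose bonds change. On the left-hand side, C5 is a carbon of the double bond, and on the right-hand side it is the ring carbon bonded to N3 and C6.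

One definition serves both members: right-hand side less left-hand side, taken between the separate, relaxed molecules of the two sides; two reaction energies within 1.0 kcal/mol of each other are too close to call; otherwise the more negative one is named as the lower; reactants and products keep the structures optimised at B3LYP-D3(BJ)/def2-SVP, at whichever level their energy is computed; the reaction energies compared are electronic ones, for the gas phase.

The methoxycarbonyloxy member has a reaction energy of -5.4 kcal/mol at B3LYP-D3(BJ)/def2-SVP, the cyclopropyl member one of -6.8 kcal/mol; the two differ by 1.4 kcal/mol, with the cyclopropyl member the lower.

For the reaction energy at B3LYP-D3(BJ)/def2-TZVP the calculation returns -2.3 kcal/mol for the methoxycarbonyloxy member and -2.8 kcal/mol for the cyclopropyl member: too close to call, the difference being 0.5 kcal/mol.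

The difference, the cyclopropyl member's reaction energy less the methoxycarbonyloxy member's, is itself a reaction energy: that of a formal exchange, the cyclopropyl member's reaction run forwards and the methoxycarbonyloxy member's run backwards.

As the level changes, the methoxycarbonyloxy member's reaction energy shifts by +3.1 kcal/mol, the cyclopropyl member's by +4.0 kcal/mol; that takes the difference from -1.4 kcal/mol to -0.5 kcal/mol: a change of 0.9 kcal/mol.

From 124 reactions of this class 107 pairs were formed and counted: one reaction energy shifts by 4.0 kcal/mol and a pair's difference by 0.4 kcal/mol (median sizes); in eight pairs out of ten the difference changes by 0.9 kcal/mol at most; a lower member can be named at B3LYP-D3(BJ)/def2-SVP in 78 pairs: at B3LYP-D3(BJ)/def2-TZVP the same member is lower in 67, the other in none, and the call is too close in 11; this pair is part of that count.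

If the pair is a new one of this class, carry the difference at B3LYP-D3(BJ)/def2-SVP over unchanged; eight times out of ten the difference at B3LYP-D3(BJ)/def2-TZVP lies within 0.9 kcal/mol of that; in 67 of the 78 ranked pairs the lower member stays the same; single reaction energies are shifted at least twice as much, 4.0 kcal/mol against 0.4 kcal/mol in the median; whether either level is right in itself, these counts do not say.

This pair's own difference changes by 0.9 kcal/mol between the two settings, within the rule's 0.9 kcal/mol; at B3LYP-D3(BJ)/def2-SVP the lower reaction energy belongs to the cyclopropyl member; at B3LYP-D3(BJ)/def2-TZVP the call is too close.

How often such an estimate holds was counted on some computed cases of the class; for further cases it may hold less often.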